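The question is which bonds of the ring change in `C[Si](C)(C)C[n:2]1[n:9][n:3][c:8](C)[n:6]1>>C[Si](C)(C)C[N-:2][N+:6]#[C:8]C.[N:3]#[N:9]`, and how high the barrier to that change is. N2 carries the trimethylsilylmethyl group through its methylene carbon, and C8 carries a methyl group. Both substituents stand on ring atoms; N3, N6 and N9 bear none. Read round the ring, the five atoms run N2, N9, N3, C8, N6 and back to N2: four nitrogens and one carbon. N2 and C8 are thus separated on one side by N6 alone and on the other by the neighbours N9 and N3. Those neighbours are the two atoms that leave, since the products are `[N:3]#[N:9]` and the open chain `C[C:8]#[N+:6][N-:2]C[Si](C)(C)C`. To release that pair, the ring must be cut in two places. C8-N3 breaks on one side of the pair, and N2-N9 breaks on the other. Two bonds break and none forms. What remains of the ring is the three-atom chain N2, N6, C8, with the silicon-bearing group at one end and the methyl group at the other. In that chain N2 is drawn with a negative formal charge, N6 with a positive one, and C8-N6 as a triple bond. N9-N3 is drawn as the triple bond of the departing molecule. The reactant as drawn has no formal charges, so the step creates a pair of them within one product.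

Energies are electronic, at B3LYP-D3(BJ)/def2-SVP; the barrier is counted from the minimum at the reactant end of the path; each number in a solvent rests on single points at the gas-phase geometries and is set against the gas phase; 0.5 kcal/mol or less counts as about the same. The calculation gives this ring cleavage a barrier of 45.3 kcal/mol in the gas phase. The silicon atom stands one carbon away from N2 in the reactant and in the chain alike. With the conductor-like model, acetonitrile raises the barrier by 2.4 kcal/mol; toluene raises it by 1.4 kcal/mol. N6 is bonded to both N2 and C8 in the reactant and in the chain. With SMD, acetonitrile raises the barrier by 3.3 kcal/mol; toluene raises it by 2.1 kcal/mol. The two continuum models part most for acetonitrile: SMD gives a barrier 0.9 kcal/mol higher than the conductor-like model. Charges are IAO charges. The labelled atoms are N2, N9, N3, C8 and N6, the atoms of the drawn ring, and the bonds that change at them are C8-N3 and N2-N9, which break, and C8-N6 and N9-N3, which are drawn as triple bonds in the products. At the transition state the labelled atoms bear 0.50 e less charge, signs aside, than at the reactant end of the path. Take 100 steps computed alike whose labelled atoms bear over 0.10 e less charge, signs aside, at the transition state: acetonitrile in the conductor-like model lowers the barrier in 30 of them, leaves it about the same in 35 and raises it in 35; this step is among the 35 with the higher barrier; in SMD acetonitrile raises this step's barrier.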